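`COc1ccc([N+:5]([BH3-:4])=[CH2:1])cc1>>COc1ccc([N:5]([BH2:4])[CH3:1])cc1`

`Fc1ccc([N+:5]([BH3-:4])=[CH2:1])cc1>>Fc1ccc([N:5]([BH2:4])[CH3:1])cc1`

Taken from left to right as drawn, each of the two reactions is a hydride shift from boron to carbon in the Lewis adduct of a borane and an imine.

The 4-methoxyphenyl member and the 4-fluorophenyl member share one core: a nitrogen, N5, bonded to an aryl ring, to the boron B4 and to the carbon C1. The left-hand side of each reaction is a single molecule. N5 carries a formal plus charge and a double bond to the methylene carbon C1, while B4 carries a formal minus charge and three hydrogens, H4 among them. The right-hand side is again a single molecule, now with no formal charges: C1 is a methyl carbon on N5, and B4 holds two hydrogens. Between the two sides, in both reactions, the H4-C1 bond forms, the B4-H4 bond breaks and C1-N5 drops to a single bond. The one change from member to member lies on the aryl ring: a methoxy group in the 4-methoxyphenyl member, a fluorine atom in the 4-fluorophenyl member. On both sides the ring is bonded directly to N5, an atom whose bonds change. The methoxy group or fluorine atom stands further off, at ring position four, across the ring from the carbon bonded to N5.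

One definition serves both members: right-hand side less left-hand side, taken between the reactant and the product, each at its lowest located minimum; what is compared throughout is the electronic reaction energy in the gas phase; at neither level is a structure relaxed again: reactants and products stand as optimised at B3LYP-D3(BJ)/def2-SVP; lower means further towards the negative; at 1.0 kcal/mol or less apart, two reaction energies are too close to call.

For the reaction energy at B3LYP-D3(BJ)/def2-SVP the calculation returns -30.4 kcal/mol for the 4-methoxyphenyl member and -31.8 kcal/mol for the 4-fluorophenyl member; the two differ by 1.4 kcal/mol, with the 4-fluorophenyl member the lower.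

Taken at ωB97M-V/def2-TZVP, the reaction energy is -31.0 kcal/mol in the 4-methoxyphenyl member's case and -32.0 kcal/mol in the 4-fluorophenyl member's: too close to call, the difference being 1.0 kcal/mol.

Subtracting the 4-methoxyphenyl member's reaction energy from the 4-fluorophenyl member's gives the energy of a formal exchange: the 4-fluorophenyl member's reaction forwards, the 4-methoxyphenyl member's backwards.

On going from B3LYP-D3(BJ)/def2-SVP to ωB97M-V/def2-TZVP the reaction energy of the 4-methoxyphenyl member shifts by -0.6 kcal/mol, the one of the 4-fluorophenyl member by -0.2 kcal/mol; the difference was -1.4 kcal/mol and becomes -1.0 kcal/mol: a change of 0.4 kcal/mol.

Within the class (130 counted pairs from 95 reactions), signs aside, the median is 0.3 kcal/mol for a reaction energy's shift and 0.3 kcal/mol for a difference's change, and 0.6 kcal/mol bounds the change in eight pairs out of ten; a lower member can be named at B3LYP-D3(BJ)/def2-SVP in 86 pairs: at ωB97M-V/def2-TZVP the same member is lower in 79, the other in none, and the call is too close in 7; the pairs counted for the class include this pair.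

For a pair of the class that was not counted, no correction is applied: the difference at B3LYP-D3(BJ)/def2-SVP is taken over at ωB97M-V/def2-TZVP, and eight times out of ten that misses by 0.6 kcal/mol or less; the lower member stays the lower in 79 of 86 pairs that can be ranked; in this class one reaction energy alone shifts no more than a difference changes: 0.3 kcal/mol against 0.3 kcal/mol in the median; what is measured is the change of level, not the error of either level.

Held against that rule, this pair's difference changes by 0.4 kcal/mol, within the rule's 0.6 kcal/mol; the 4-fluorophenyl member lies lower at B3LYP-D3(BJ)/def2-SVP, while at ωB97M-V/def2-TZVP no lower member can be named.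

How often such an estimate holds was counted on some computed cases of the class; for further cases it may hold less often.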